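Study notes, one saddle point at several levels. On the left stands `C/[N+:3]([O-:8])=[CH:5]/C1CC1`: C5 carries a hydrogen and a cyclopropyl group, and its neighbour N3 carries a methyl group and O8, with the positive formal charge on N3 and the negative one on O8. Beside it stands `CN(C)[C:4]#[N:7]`: C4 carries a dimethylamino group and is joined to N7 by a triple bond. On the right stands `CN(C)[C:4]1=[N:7][C@H:5](C2CC2)[N:3](C)[O:8]1`. The step drawn here, read from left to right, is a 1,3-dipolar cycloaddition of a nitrone to a cyano group.

Reading the labels across the arrow: C5-N7 forms and O8-C4 forms, so two bonds form. C5-N3 drops to a single bond. N7-C4 is drawn triple on the left and double on the right. The cyclopropyl group stays on C5, the methyl group stays on N3 and the dimethylamino group stays on C4. At the saddle point, C4, N7, C5, N3 and O8 form a ring of five atoms.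

The saddle point and the minima on both sides were optimised at B3LYP-D3(BJ)/def2-SVP. Every other level here is a single point on those structures. Open questions: how high is the saddle point at the level that located it, what does each other level give, and how far does each value sit from the starting one?

Convention for these notes: the setting, unless another is named: electronic energy, B3LYP-D3(BJ)/def2-SVP, the gas phase, with a barrier measured from the separated molecules. How high is the saddle point, then? The calculation gives a 6.2 kcal/mol barrier at B3LYP-D3(BJ)/def2-SVP in the gas phase, in electronic energy, above the separated molecules. And how do the two sides of the arrow stand? This step comes with a reaction energy of -35.5 kcal/mol at B3LYP-D3(BJ)/def2-SVP in the gas phase, in electronic energy, between the separate, relaxed molecules of the two sides.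

Now the single points, in an order the names suggest: PBE0-D3(BJ)/def2-SVP, then ωB97X-D/def2-SVP, which has the same basis set, then ωB97M-V/def2-TZVP, which has another one.

What does PBE0-D3(BJ)/def2-SVP give? That single point yields a 4.8 kcal/mol barrier at PBE0-D3(BJ)/def2-SVP//B3LYP-D3(BJ)/def2-SVP in the gas phase, in electronic energy, above the separated molecules. For the two sides it yields a reaction energy of -43.3 kcal/mol at PBE0-D3(BJ)/def2-SVP//B3LYP-D3(BJ)/def2-SVP in the gas phase, in electronic energy, between the separate, relaxed molecules of the two sides. As a shift, going from B3LYP-D3(BJ)/def2-SVP to PBE0-D3(BJ)/def2-SVP//B3LYP-D3(BJ)/def2-SVP, in electronic energy in the gas phase, lowers the barrier, counted from the separated molecules, by 1.4 kcal/mol.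

The second single point has an 8.5 kcal/mol barrier at ωB97X-D/def2-SVP//B3LYP-D3(BJ)/def2-SVP in the gas phase, in electronic energy, above the separated molecules. Its two sides are separated by a reaction energy of -41.5 kcal/mol at ωB97X-D/def2-SVP//B3LYP-D3(BJ)/def2-SVP in the gas phase, in electronic energy, between the separate, relaxed molecules of the two sides. Written as a shift, going from B3LYP-D3(BJ)/def2-SVP to ωB97X-D/def2-SVP//B3LYP-D3(BJ)/def2-SVP, in electronic energy in the gas phase, raises the barrier, counted from the separated molecules, by 2.3 kcal/mol.

The third single point comes out with a 9.9 kcal/mol barrier at ωB97M-V/def2-TZVP//B3LYP-D3(BJ)/def2-SVP in the gas phase, in electronic energy, above the separated molecules. The two sides come out with a reaction energy of -37.1 kcal/mol at ωB97M-V/def2-TZVP//B3LYP-D3(BJ)/def2-SVP in the gas phase, in electronic energy, between the separate, relaxed molecules of the two sides. And the shift for this one: going from B3LYP-D3(BJ)/def2-SVP to ωB97M-V/def2-TZVP//B3LYP-D3(BJ)/def2-SVP, in electronic energy in the gas phase, raises the barrier, counted from the separated molecules, by 3.7 kcal/mol.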